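`O=c1o[cH:7][cH:8][cH:3][c:9]1Cl.c1ccc([C:5]#[CH:4])nc1`

Let us start with what stays the same. Both reactions use the ring `O=c1o[cH:7][cH:8][cH:3][c:9]1Cl`, with C9 as the carbon bearing chlorine and C7 as the carbon next to the ring oxygen. In both, two bonds form, C9-C5 and C7-C4, and C4 carries its hydrogen throughout.

Now the one change. The 2-pyridyl member puts a pyridine ring on C5, and its partner is `C#Cc1ccccn1`; the whole reaction is drawn as `O=c1o[cH:7][cH:8][cH:3][c:9]1Cl.c1ccc([C:5]#[CH:4])nc1>>O=C1O[C@H:7]2[CH:8]=[CH:3][C@:9]1(Cl)[C:5](c1ccccn1)=[CH:4]2`. The hydrogen member has plain hydrogen on C5, with `C#C` as its partner. So the varied group stands directly on a reacting carbon, an atom that takes on a new bond.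

That leaves us some questions for the board. What does a group on that carbon do to the barrier? How long is each new bond at the saddle point, and how far has each one come?

Let us fix our terms for the energies: what follows is electronic energy at ωB97M-V/def2-TZVP on geometries from B3LYP-D3(BJ)/def2-SVP in the gas phase wherever nothing else is named, with each barrier counted from the separated molecules. On that footing, going from the hydrogen member to the 2-pyridyl member lowers the barrier in electronic energy above the separated molecules at ωB97M-V/def2-TZVP//B3LYP-D3(BJ)/def2-SVP in the gas phase by 2.4 kcal/mol, from 21.9 kcal/mol to 19.5 kcal/mol. We can put a second energy beside this one, and the barrier in electronic energy above the separated molecules at B3LYP-D3(BJ)/def2-SVP in the gas phase for the hydrogen member, 17.9 kcal/mol, is higher than that for the 2-pyridyl member, 12.3 kcal/mol.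

Now we look at each transition state. The group stands on C5. The next bond to ask about is C9-C5, the one that closes at that carbon. For its length, C9-C5 at the transition state of the hydrogen member, 2.28 Å, is shorter than that bond at the transition state of the 2-pyridyl member, 2.71 Å. We also want bond orders, and by bond order is meant the Wiberg bond order in the IAO basis, at B3LYP-D3(BJ)/def2-SVP. Counted that way, the share of its change in bond order that C9-C5 has made at the transition state of the 2-pyridyl member, 16%, is smaller than that at the transition state of the hydrogen member, 31%.

We move across to the other new bond, at the carbon that carries hydrogen in both members. For C7-C4, the share of its change in bond order that C7-C4 has made at the transition state of the 2-pyridyl member, 48%, is larger than that at the transition state of the hydrogen member, 38%. Its distance comes next: C7-C4 at the transition state of the 2-pyridyl member, 1.94 Å, is shorter than that bond at the transition state of the hydrogen member, 2.14 Å.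

What do we see if we stay inside one member at a time? In the 2-pyridyl member, C7-C4 at the transition state of the 2-pyridyl member, 1.94 Å, is shorter than C9-C5, 2.71 Å, and at the transition state of the 2-pyridyl member, C7-C4 is further along than C9-C5. In the hydrogen member, C7-C4 at the transition state of the hydrogen member, 2.14 Å, is shorter than C9-C5, 2.28 Å.

Where do these saddle points stand on the path? The calculation places them plainly: the transition state is early in both members.

And where does the step end? Each product is a bridged bicycle with C7 and C9 at the bridgeheads, and in both products C3-C8 rises to a double bond, C4-C5 drops from a triple to a double bond, and C3-C9 and C7-C8 drop to single bonds. Comparing the two ends of the step, the reaction energy in electronic energy between the separate, relaxed molecules of the two sides at ωB97M-V/def2-TZVP//B3LYP-D3(BJ)/def2-SVP in the gas phase for the hydrogen member, -39.1 kcal/mol, and that for the 2-pyridyl member, -38.2 kcal/mol, are about the same.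

And the C7-C4 distance at the transition state: does it go along with the barrier in this pair?

In this pair the lower barrier in electronic energy above the separated molecules at ωB97M-V/def2-TZVP//B3LYP-D3(BJ)/def2-SVP in the gas phase goes with the shorter C7-C4 distance at the transition state.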